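Read as drawn, `C[NH:5][CH:6]=[C:4]=N` is a cumulene. C4 stands in the middle, doubly bonded on one side to an unsubstituted imine nitrogen and on the other to C6. C6 carries one hydrogen and the methylamino nitrogen N5, which bears a methyl group and a hydrogen of its own. The partner `[CH2:7]=[CH2:8]` has two equivalent methylene ends, C7 and C8, and no substituent. In the product `[H]/N=[C:4](/[CH:6]1[CH2:7][CH2:8]1)[NH:5]C` the nitrogen N5 is attached to C4, and C6 is a member of a three-membered carbon ring that also holds C7 and C8. The drawn structures therefore require that N5-C4 forms, that C6-N5 breaks, and that C6-C7 and C6-C8 form. C6-C4 drops to a single bond, and C8-C7 drops to a single bond as well.

From the structures alone, the forecaster pictured a shift of the amino group from C6 to C4 that would leave C6 as a divalent, carbene-like carbon. The forecaster reasoned that this carbon would then add to both ends of the alkene over the same single saddle. The migration was expected to be the difficult event and therefore the leading one, so that N5-C4 should change ahead of C6-C7. The forecaster argued that such sequencing would give a path in two stages. It reasoned that the ring closure still to come would cover much geometric ground, so that the saddle should be central. The barrier was expected to be governed by the migration, with the alkene thought to be only a spectator at the saddle.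

Before the path is followed, two conventions need fixing. On energies, what follows is electronic energy at B3LYP-D3(BJ)/def2-SVP in the gas phase wherever nothing else is named, with each barrier counted from the complex of the two partners. On bonding, bond orders are Wiberg bond orders in the IAO basis.

The place to look at is the top of the profile, where the question is how N5 is shared between C4 and C6 and how close the two methylene carbons stand to C6. In the calculation, 49% into the stretch of the path in which the bonds change, the electronic energy at B3LYP-D3(BJ)/def2-SVP in the gas phase stands at 50.1 kcal/mol above the complex of the two partners; N5-C4 is 1.46 Å long (bond order 0.88), C6-C8 is 2.40 Å long (0.16), C6-C7 is 2.68 Å long (0.13), C6-N5 is 1.92 Å long (0.46). This is also where the saddle point is located: the transition state lies at 49% of the stretch of the path in which the bonds change. The blind forecast that the transition state would be central holds: judged by how far the bond changes have come, the transition state is central.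

Beyond the top, attention turns to the three-membered ring and to what remains of the contact between C6 and the departing nitrogen. At the next point considered, 75% into the stretch of the path in which the bonds change, the electronic energy at B3LYP-D3(BJ)/def2-SVP in the gas phase stands at 19.0 kcal/mol above the complex of the two partners; N5-C4 is 1.44 Å long (bond order 0.98), C6-C8 is 1.75 Å long (0.81), C6-C7 is 2.15 Å long (0.69), C6-N5 is 2.33 Å long (0.06).

What sequence do the four bonds keep over the whole stretch? For the migrating nitrogen, along the path N5-C4 changes before C6-N5. For the ring, along the path C6-N5 changes before C6-C8, and along the path C6-N5 changes before C6-C7. The remaining pair spans migration and ring closure: the blind forecast that N5-C4 would change before C6-C7 along the path holds: along the path N5-C4 changes before C6-C7. As to the division of the path, the forecast that the path would run in two stages does not hold: along the path the bonds change in one stage.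

There remains the height of the profile. The geometry's own level yields a barrier of 50.1 kcal/mol in electronic energy above the complex of the two partners at B3LYP-D3(BJ)/def2-SVP in the gas phase. Single-point refinement on the same geometries returns a barrier of 49.4 kcal/mol in electronic energy above the complex of the two partners at ωB97M-V/def2-TZVP//B3LYP-D3(BJ)/def2-SVP in the gas phase. Regarding this height, the blind forecast of 36.0 kcal/mol for the barrier in electronic energy above the complex of the two partners at B3LYP-D3(BJ)/def2-SVP in the gas phase lies 14.1 kcal/mol under the calculated value.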